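`O=[c:2]1[o:5][n:1][c:4](-[c:9]2ccc(F)cc2)[o:6]1`

The bonds C9-N1, C9-C4, N1-O5 and C2-O6 are the ones to be made and broken in `O=[c:2]1[o:5][n:1][c:4](-[c:9]2ccc(F)cc2)[o:6]1>>O=[C:2]=[O:5].Fc1cc[c:9]([N:1]=[C:4]=[O:6])cc1`. The step drawn here, read from left to right, is a loss of carbon dioxide from a dioxazolone to an isocyanate (the Lossen type). One of these bonds forms, C9-N1, and three break: C9-C4, N1-O5 and C2-O6.

The reactant, `O=[c:2]1[o:5][n:1][c:4](-[c:9]2ccc(F)cc2)[o:6]1`, is a neutral five-membered ring of C2, O5, N1, C4 and O6. C2 is bonded to the ring oxygens O5 and O6 and carries a carbonyl oxygen outside the ring, an atom without a label. N1 is bonded to O5 on one side and to C4 on the other, and it bears no substituent. C4 stands between N1 and O6 and is the one ring atom with a carbon substituent: a fluorophenyl ring joined through C9, with the fluorine para to C9. N1-O5 is the one bond between nitrogen and oxygen in the molecule.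

Two of the five ring bonds break, N1-O5 and C2-O6, and these cuts divide the ring into two fragments. C2 departs with O5 and the carbonyl oxygen, while N1, C4 and O6 stay joined. The remaining break, C9-C4, detaches the fluorophenyl ring from C4, and the new bond C9-N1 attaches it to N1.

Two neutral molecules result, and every atom of the reactant is found in one of them. In carbon dioxide, `O=[C:2]=[O:5]`, O5-C2 rises to a double bond. In the isocyanate, `[O:6]=[C:4]=[N:1][c:9]1ccc(F)cc1`, C4-O6 rises to a double bond, N1 bears the fluorophenyl ring, and C4 bears N1 and O6 alone.

Counted from the reactant at its lowest located minimum; in this class one molecule passes through the saddle point; all at B3LYP-D3(BJ)/def2-SVP, geometries and harmonic frequencies too, as an ideal gas at 298.15 K and 1 atm. Added here are the changes in zero-point energy and thermal enthalpy and the entropy term, which is minus the temperature times the change in entropy. The barrier goes from 42.1 kcal/mol in electronic energy to 37.6 kcal/mol in free energy: by -4.5 kcal/mol. One molecule keeps its translation and nearly all its rotation: the entropy term alone comes to -2.1 kcal/mol. In the 233 reactions counted for this class the median correction is -4.2 kcal/mol, four in five from -4.8 kcal/mol to -3.7 kcal/mol; here it lies inside that range. For a further reaction of the class: its electronic barrier less 4.2 kcal/mol, margin 0.6 kcal/mol: enough in at least four of five counted reactions. 42.1 kcal/mol less 4.2 kcal/mol leaves 37.9 kcal/mol; computed: 37.6 kcal/mol; the gap, 0.3 kcal/mol, lies inside the margin.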